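Notes for later, one step, read off the structures. Reactant end of the path: two partners, and no bond joins them yet. The whole change as drawn is `C/[CH:2]=[N+:9]1\CCC(=O)[N-:5]1.C[N:4]=[CH2:3]>>C[C@H:2]1[N:9]2CCC(=O)[N:5]2[CH2:3][N:4]1C`.

Take the partners one at a time. The left one is `C/[CH:2]=[N+:9]1\CCC(=O)[N-:5]1`. Its skeleton is a five-membered ring with two nitrogens side by side, two methylene groups and a carbonyl group. One ring nitrogen, N9, carries the positive formal charge and is double-bonded to C2, which lies outside the ring and bears a methyl group and one hydrogen. The other ring nitrogen, N5, carries the negative formal charge and is bonded to the carbonyl carbon. The right one is `C[N:4]=[CH2:3]`: C3 is a methylene end, double-bonded to N4, and N4 bears a methyl group.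

As drawn, from left to right, this step is a 1,3-dipolar cycloaddition of an azomethine imine to an imine.

The product is `C[C@H:2]1[N:9]2CCC(=O)[N:5]2[CH2:3][N:4]1C`. Two bonds form: C2-N4 and N5-C3. Reading the drawing, C2-N9 drops to a single bond, and N4-C3 drops to a single bond. Both formal charges are gone from the drawing. The old ring stays, and a new one closes through C2, N9, N5, C3 and N4. The drawn product is two five-membered rings that share a nitrogen-nitrogen bond.

Conventions for these notes, so I can trust them later: unless something else is named, barriers are counted from the complex of the two partners and given in electronic energy, in the gas phase, at B3LYP-D3(BJ)/def2-SVP. Also, charges are IAO charges and bond orders are Wiberg bond orders in the IAO basis.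

Now watch C2-N4 and N5-C3: once 25% of the stretch of the path in which the bonds change lies behind, the electronic energy at B3LYP-D3(BJ)/def2-SVP in the gas phase has come to 7.7 kcal/mol above the complex of the two partners; C2-N4 measures 2.42 Å (bond order 0.11), N5-C3 measures 2.45 Å (0.12).

The transition state on this path is the exo one. Where on the path does it lie? 55% of the stretch of the path in which the bonds change lies before the transition state. How far have the two forming bonds come there? At the transition state the two forming bonds stand, on average, at 41% of their change in bond order; under 40% counts as early and over 60% as late, so it is central; the per cent of the stretch measures something else, the place on the way. How high is the barrier? The calculation gives a 13.5 kcal/mol barrier in electronic energy above the complex of the two partners at B3LYP-D3(BJ)/def2-SVP in the gas phase. Beside it goes a 14.5 kcal/mol barrier in electronic energy above the complex of the two partners at ωB97M-V/def2-TZVP//B3LYP-D3(BJ)/def2-SVP in the gas phase. The path has a single stage.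

Back to C2-N4 and N5-C3: once 97% of the stretch of the path in which the bonds change lies behind, the electronic energy at B3LYP-D3(BJ)/def2-SVP in the gas phase has come to 11.8 kcal/mol below the complex of the two partners; C2-N4 measures 1.52 Å (bond order 0.92), N5-C3 measures 1.56 Å (0.90).

At 97% of that stretch the path is not yet at its end: the energy there lies 12.6 kcal/mol above the minimum at the product end of the path. For the whole step the calculation has a -24.4 kcal/mol reaction energy in electronic energy between the minima at the two ends of the path at B3LYP-D3(BJ)/def2-SVP in the gas phase.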